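Which groups sit on the reacting atoms of `C/[C:6](=[CH:1]/[CH:3]=[N:7]/c1ccco1)[O:8][SiH:5](C)C>>C[C:6](/[CH:1]=[CH:3]\[N:7](c1ccco1)[SiH:5](C)C)=[O:8]`?

The step drawn here, read from left to right, is a 1,5-shift of a silyl group from oxygen to nitrogen.

Si5 bears one hydrogen and two methyl groups, and in the reactant its fourth bond goes to O8. O8 stands on C6, which also carries a methyl group and is double-bonded to C1. At the other end of the chain, N7 bears a furan ring through the ring carbon next to the furan oxygen, and is double-bonded to C3. C1 and C3 each carry one hydrogen and are joined by a single bond. The reactant is a silyl enol ether and an imine in one open chain.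

Which bonds change between these atoms? N7-Si5 forms and O8-Si5 breaks. C6-O8 rises to a double bond, C1-C6 drops to a single bond, C3-C1 rises to a double bond, and N7-C3 drops to a single bond.

What is new in the product? O8 is now a carbonyl oxygen, and N7 bears Si5, the furan ring and C3 through three single bonds.

Electronic energies in the gas phase, barriers from the reactant at its lowest located minimum; both levels on geometries from B3LYP-D3(BJ)/def2-SVP.

The barrier of this step: 8.3 kcal/mol at M06-2X/def2-TZVP; 7.0 kcal/mol at ωB97M-V/def2-TZVP; the move, -1.3 kcal/mol.

The class's own record, 64 steps computed alike: a median move of -1.2 kcal/mol, eight of ten from -1.8 kcal/mol to -0.7 kcal/mol: this step lies inside that span.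

The barrier at ωB97M-V/def2-TZVP of a next step computed alike is estimated by its barrier at M06-2X/def2-TZVP with the class's median added, give or take 0.6 kcal/mol: eight of ten or more of the counted steps lay inside.

For this step the sum of 8.3 kcal/mol and the median is 7.1 kcal/mol; the barrier at ωB97M-V/def2-TZVP is 7.0 kcal/mol, 0.1 kcal/mol away, within the allowance; without the median the distance is 1.3 kcal/mol.

This step is one of the 64 steps counted.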